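`c1ccc([C:2]#[N+:1][CH2-:8])cc1.C/[CH:5]=[CH:9]\C(F)(F)F`

What does a phenyl ring on C2 in place of hydrogen do to the barrier of `c1ccc([C:2]#[N+:1][CH2-:8])cc1.C/[CH:5]=[CH:9]\C(F)(F)F>>C[C@H:5]1[C:2](c2ccccc2)=[N:1][CH2:8][C@H:9]1C(F)(F)F`, and what differs at the transition state? In `[CH2-:8][N+:1]#[C:2]c1ccccc1` the group on C2 is a phenyl ring, and in `[CH:2]#[N+:1][CH2-:8]` it is a hydrogen. C2 is bonded to N1, and N1 to the methylene end C8. The partner in both members is `C/[CH:5]=[CH:9]\C(F)(F)F`, with a methyl group on C5 and a trifluoromethyl group on C9. C2-C5 forms and C8-C9 forms, while C5-C9 drops to a single bond and N1-C2 drops from a triple to a double bond. The product `C[C@H]1C(c2ccccc2)=NC[C@H]1C(F)(F)F` holds a five-membered ring. The varied group sits directly on an atom that gains a bond.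

The forecaster reasoned that the hydrogen member would have almost nothing to lose on bending and bonding. It reasoned that a phenyl ring on C2 would thin the frontier orbital at C2 by spreading it over the ring. It thought that bending at C2 would cost conjugation energy in the phenyl member alone. The forecaster concluded that the hydrogen member would have the lower barrier, and it guessed a size for the gap.

For the energies, unless the sentence names something else, read every energy as electronic energy at ωB97M-V/def2-TZVP on geometries from B3LYP-D3(BJ)/def2-SVP in the gas phase and every barrier as measured from the separated molecules. As to the order of the two members, the blind forecast that the hydrogen member would have the lower barrier does not hold: the barrier in electronic energy above the separated molecules at ωB97M-V/def2-TZVP//B3LYP-D3(BJ)/def2-SVP in the gas phase for the phenyl member, 2.2 kcal/mol, is lower than that for the hydrogen member, 3.8 kcal/mol. The blind forecast of 3.0 kcal/mol for the gap by which the hydrogen member would lie below the other, both barriers taken in electronic energy above the separated molecules at ωB97M-V/def2-TZVP//B3LYP-D3(BJ)/def2-SVP in the gas phase, came out 4.6 kcal/mol too large. In the calculation, the barrier in electronic energy above the separated molecules at ωB97M-V/def2-TZVP//B3LYP-D3(BJ)/def2-SVP in the gas phase of the phenyl member lies 1.6 kcal/mol below that of the hydrogen member.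

Now the two transition states. Charges are IAO charges and bond orders are Wiberg bond orders in the IAO basis, at B3LYP-D3(BJ)/def2-SVP. The transition state is early in both members. The bond to ask about is C2-C5, on the atom that carries the varied group, and then C8-C9 at the methylene end. On these two bonds, the two members are about the same in the share of its change in bond order that C2-C5 has made, the share of its change in bond order that C8-C9 has made, the charge on C8, the charge on C5 and the charge on C9, all at the transition state. On C2 itself, the charge on C2 at the transition state of the hydrogen member, -0.11 e, is more negative than that at the transition state of the phenyl member, 0.04 e.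

The step ends at the ring. There, the reaction energy in electronic energy between the separate, relaxed molecules of the two sides at ωB97M-V/def2-TZVP//B3LYP-D3(BJ)/def2-SVP in the gas phase for the hydrogen member, -77.8 kcal/mol, is higher than that for the phenyl member, -79.9 kcal/mol. The method that supplied the geometries has its own barriers, and there the barrier in electronic energy above the separated molecules at B3LYP-D3(BJ)/def2-SVP in the gas phase for the phenyl member, -1.6 kcal/mol, is lower than that for the hydrogen member, 0.6 kcal/mol.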